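Reading `CC[C:9]#[N+:4][CH2-:3].C/[N:1]=[CH:5]/CC(F)(F)F>>CC[C:9]1=[N:4][CH2:3][N:1](C)[C@@H:5]1CC(F)(F)F` from left to right, two bonds have to be made, C9-C5 and C3-N1, and none has to break. C5-N1 drops to a single bond, and C9-N4 drops from a triple to a double bond.

As drawn, from left to right, this step is a 1,3-dipolar cycloaddition of a nitrile ylide to an imine.

Partner A is `[CH2-:3][N+:4]#[C:9]CC`, which bears C3, N4 and C9, and partner B is `C/[N:1]=[CH:5]/CC(F)(F)F`, which bears N1 and C5. In the first molecule, C9 bears an ethyl group and C3 is a methylene end. In the second, N1 bears a methyl group, and C5 bears a hydrogen and a trifluoroethyl group. The product is a ring of five atoms.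

Does an intermediate lie between the two sides, or does one passage carry the partners into the ring? The path runs in one stage, and along the path C9-C5 and C3-N1 change together.

How close do the reacting atoms stand at the top of that path? The optimised structure has C9-C5 at 2.30 Å and C3-N1 at 2.38 Å at the transition state. The ring of the product carries a C9-C5 distance of 1.53 Å at the product end of the path and a C3-N1 distance of 1.47 Å.

How much of the bonding has changed by the saddle point? The bond orders are of Wiberg's kind, in the IAO basis and the charges are IAO charges, at B3LYP-D3(BJ)/def2-SVP. The new bonds stand at a bond order of 0.28 for C9-C5 at the transition state and a bond order of 0.23 for C3-N1. The bonds already present in the partners show a bond order of 1.66 for C5-N1 and a bond order of 1.50 for C3-N4. The two forming bonds have made 26% of their change in bond order on average, and the saddle point is early.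

Which partner hands charge to the other on the way up? Partner A has given up 0.16 e of charge at the transition state, and partner B has taken up 0.16 e of charge at the transition state. Within partner A, C3 carries -0.29 e on C3 at the reactant end of the path and -0.18 e on C3 at the transition state. The frontier orbitals speak to the same question: the gap from the HOMO of partner B to the LUMO of partner A at B3LYP-D3(BJ)/def2-SVP, 7.1 eV, is larger than the gap from the HOMO of partner A to the LUMO of partner B at B3LYP-D3(BJ)/def2-SVP, 4.7 eV.

How high is the saddle point? Barriers are counted from the separated molecules; unless something else is named they are given in electronic energy, in the gas phase, at ωB97M-V/def2-TZVP//B3LYP-D3(BJ)/def2-SVP. The calculation gives a 4.8 kcal/mol barrier in electronic energy above the separated molecules at ωB97M-V/def2-TZVP//B3LYP-D3(BJ)/def2-SVP in the gas phase.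

What does a continuum of acetonitrile do to the climb? Going from the gas phase to the SMD (solvation model based on density) continuum model of acetonitrile at B3LYP-D3(BJ)/def2-SVP, in electronic energy, raises the barrier, counted from the separated molecules, by 1.2 kcal/mol.

Where does the path finish, once the ring is closed? The step ends with a reaction energy in electronic energy between the separate, relaxed molecules of the two sides at ωB97M-V/def2-TZVP//B3LYP-D3(BJ)/def2-SVP in the gas phase that comes to -67.8 kcal/mol.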